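Groups first, on the drawing: `CC(=O)/[CH:8]=[CH:3]/C(C)C.FC(F)(F)[C:4](=[O:6])[O:5][OH:2]>>CC(=O)[C@@H:8]1[C@@H:3](C(C)C)[O:2]1.FC(F)(F)[C:4]([OH:6])=[O:5]`. The alkene carbon C8 carries an acetyl group, and its partner C3 carries an isopropyl group. On the other molecule, C4 carries a trifluoromethyl group and a double bond to O6. O5 links C4 to O2, and O2 holds H2.

The step drawn here, read from left to right, is an epoxidation of an alkene by a peracid (the Prilezhaev reaction).

Now I list what changes. C8-O2 and C3-O2 form. O2-O5 and O2-H2 break, and H2-O6 forms. C8-C3 drops to a single bond. O5-C4 rises to a double bond, and C4-O6 drops to a single bond.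

How hard should that be? The forecaster reasoned that the trifluoromethyl group would weaken the O2-O5 bond, make O2 very electrophilic and lower the barrier. It reasoned that the acetyl group would leave the double bond a poorer nucleophile. It reasoned that the isopropyl group would partly compensate by donating electron density. The forecaster judged that these effects would pull against each other. For the energy of the whole step, the forecaster reasoned that trading a weak oxygen-oxygen single bond and a carbon-carbon pi bond for two strong carbon-oxygen single bonds would make the step run downhill, and that lost conjugation would cost a little.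

I need a convention before any height. The level is ωB97M-V/def2-TZVP//B3LYP-D3(BJ)/def2-SVP in the gas phase, the energies are given in electronic energy and a barrier is counted from the separated molecules, unless something else is named. The calculation gives a 17.7 kcal/mol barrier at ωB97M-V/def2-TZVP//B3LYP-D3(BJ)/def2-SVP in the gas phase, in electronic energy, above the separated molecules. The blind forecast of 14.0 kcal/mol for the barrier in electronic energy above the separated molecules at ωB97M-V/def2-TZVP//B3LYP-D3(BJ)/def2-SVP in the gas phase lies 3.7 kcal/mol under the calculated value.

That is one number for this saddle point, and I want the others. I move through the kinds of energy in turn. Zero-point energy comes first, with a 17.3 kcal/mol barrier at ωB97M-V/def2-TZVP//B3LYP-D3(BJ)/def2-SVP in the gas phase, in electronic energy with zero-point energy, above the separated molecules. Next I write down a 17.6 kcal/mol barrier at ωB97M-V/def2-TZVP//B3LYP-D3(BJ)/def2-SVP in the gas phase, in enthalpy, above the separated molecules. Free energy brings a 27.9 kcal/mol barrier at ωB97M-V/def2-TZVP//B3LYP-D3(BJ)/def2-SVP in the gas phase, in free energy (harmonic, 1 atm), above the separated molecules. The low modes get their own treatment, and I note a 30.2 kcal/mol barrier at ωB97M-V/def2-TZVP//B3LYP-D3(BJ)/def2-SVP in the gas phase, in free energy (low modes after Grimme, 1 atm), above the separated molecules.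

One choice remains. The standard state of a free energy is the reference concentration of each species, and for dissolved molecules that is unit molarity. Under that state I note a 26.0 kcal/mol barrier at ωB97M-V/def2-TZVP//B3LYP-D3(BJ)/def2-SVP in the gas phase, in free energy (harmonic, 1 M), above the separated molecules. With the low modes treated as well, I arrive at a 28.3 kcal/mol barrier at ωB97M-V/def2-TZVP//B3LYP-D3(BJ)/def2-SVP in the gas phase, in free energy (low modes after Grimme, 1 M), above the separated molecules.

Now I keep the geometries and change the level. The barrier in electronic energy above the separated molecules in the gas phase, always with the saddle point and the minima on both sides as optimised at B3LYP-D3(BJ)/def2-SVP, comes to 6.6 kcal/mol at B3LYP-D3(BJ)/def2-SVP, 10.0 kcal/mol at B3LYP/6-31G(d), 19.2 kcal/mol at M06-2X/6-311+G(d,p), 14.4 kcal/mol at ωB97X-D/6-311+G(d,p) and 17.7 kcal/mol at ωB97M-V/def2-TZVP.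

I take the shifts one by one. Set against B3LYP-D3(BJ)/def2-SVP, B3LYP/6-31G(d)//B3LYP-D3(BJ)/def2-SVP raises the barrier, counted from the separated molecules, by 3.4 kcal/mol; both barriers are in electronic energy in the gas phase. Next, set against B3LYP-D3(BJ)/def2-SVP, ωB97X-D/6-311+G(d,p)//B3LYP-D3(BJ)/def2-SVP raises the barrier, counted from the separated molecules, by 7.8 kcal/mol; both barriers are in electronic energy in the gas phase. Then, set against B3LYP-D3(BJ)/def2-SVP, M06-2X/6-311+G(d,p)//B3LYP-D3(BJ)/def2-SVP raises the barrier, counted from the separated molecules, by 12.6 kcal/mol; both barriers are in electronic energy in the gas phase.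

Where does the step lead? The path ends with a -59.2 kcal/mol reaction energy at B3LYP-D3(BJ)/def2-SVP in the gas phase, in electronic energy, between the minima at the two ends of the path. I also find a -59.4 kcal/mol reaction energy at ωB97M-V/def2-TZVP//B3LYP-D3(BJ)/def2-SVP in the gas phase, in electronic energy, between the minima at the two ends of the path. The step shows a -53.7 kcal/mol reaction energy at ωB97M-V/def2-TZVP//B3LYP-D3(BJ)/def2-SVP in the gas phase, in electronic energy, between the separate, relaxed molecules of the two sides. The blind forecast of -55.0 kcal/mol for the reaction energy in electronic energy between the separate, relaxed molecules of the two sides at ωB97M-V/def2-TZVP//B3LYP-D3(BJ)/def2-SVP in the gas phase lies 1.3 kcal/mol under the calculated value and counts as a hit.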